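Start with what the drawing settles: `CC(C)[C:3]([C:8](C)=[CH2:2])=[N+:5]=[N-:9]>>CC(C)[C:3]1=[C:8](C)[CH2:2][N:9]=[N:5]1`. C3 carries an isopropyl group and the two diazo nitrogens, N5 and then the terminal N9; its neighbour C8 carries a methyl group and the unsubstituted methylene end C2.

The step drawn here, read from left to right, is a 1,5-electrocyclisation of a vinyldiazo compound to a 3H-pyrazole.

The product `C[C:8]1=[C:3](C(C)C)[N:5]=[N:9][CH2:2]1` holds a five-membered ring. One bond is drawn as new: C2-N9 forms. The drawing asks for more than that: C2-C8 drops to a single bond, C8-C3 rises to a double bond, and C3-N5 drops to a single bond.

What has to be known before anything can be said of the timing? Does an intermediate sit between the two ends, or a single saddle point? In the calculation, the path runs in one stage. How long is the new contact at that saddle point? The optimised structures have C2-N9 measuring 2.22 Å at the transition state and C2-N9 measuring 1.47 Å at the product end of the path.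

A distance is still not a bond, so what do the electrons say? Bond orders are Wiberg bond orders in the IAO basis and charges are IAO charges. The saddle point shows a C2-N9 bond order of 0.44 at the transition state, and C2-N9 has covered 38% of the way to its product bond order. What of the bonds around the ring? The same structure has a C8-C3 bond order of 1.37, a C2-C8 bond order of 1.43 and a C3-N5 bond order of 1.23. The nitrogen pair stands at an N5-N9 bond order of 2.10. Where between reactant and product does that place the saddle point? This is an early transition state.

Do the two atoms that bond change their charge on the way there? The calculation has C2 with a charge of -0.35 e at the reactant end of the path and C2 with a charge of -0.35 e at the transition state. Its partner shows N9 with a charge of -0.14 e at the reactant end of the path and N9 with a charge of -0.10 e at the transition state.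

Now the height, and how far it can be trusted across methods. The setting, unless another is named: free energy (harmonic, 1 M), B3LYP-D3(BJ)/def2-SVP, the gas phase, with a barrier measured from the minimum at the reactant end of the path. In the calculation, on the geometries optimised at B3LYP-D3(BJ)/def2-SVP, the saddle point's and those of the minima on both sides, the barrier in free energy (harmonic, 1 M) above the minimum at the reactant end of the path in the gas phase comes to 22.5 kcal/mol at B3LYP-D3(BJ)/def2-SVP, 20.9 kcal/mol at B3LYP-D3(BJ)/6-31G(d), 25.6 kcal/mol at M06-2X/6-311+G(d,p) and 26.4 kcal/mol at M06-2X/def2-TZVP. Where does the step end? Here the calculation gives a -9.9 kcal/mol reaction energy at B3LYP-D3(BJ)/def2-SVP in the gas phase, in free energy (harmonic, 1 M), between the minima at the two ends of the path.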